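Which groups sit on the reacting atoms of `COC(=O)[c:2]1o[cH:7][cH:4][cH:8]1.FC(F)C[CH:3]=[O:5]>>COC(=O)[C@:2]12O[C@H:7]([CH:4]=[CH:8]1)[C@@H:3](CC(F)F)[O:5]2`? The ester group sits on C2, and the ring oxygen joins C2 to C7, which carries a hydrogen. C8 stands next to C2 and C4 next to C7. In the aldehyde, C3 bears a hydrogen and a difluoroethyl chain and is double-bonded to O5.

As drawn, from left to right, this step is a hetero-Diels-Alder reaction of a diene with a heterodienophile.

Which bonds change? Two bonds form, C7-C3 and C2-O5. C3-O5 drops to a single bond, and C4-C8 rises to a double bond.

How high should the barrier be? The forecaster reasoned that the ester group would draw electron density out of an already reluctant diene. It reasoned that both partners would be electron-poor and that their orbital match should be weak. The forecaster concluded that these points should set the height of the barrier.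

And where should the step end? The forecaster reasoned that two new single bonds would replace one carbon-oxygen pi bond and the delocalization of the ring. It expected the ester group to lose conjugation with the ring, and it judged that a carbonyl partner should weaken the driving force. It expected the strong new carbon-oxygen single bond to give part of that back. The forecaster concluded that the step should still end below the reactants.

The first number needs its terms: unless something else is named, an energy here is an electronic energy at ωB97M-V/def2-TZVP on geometries from B3LYP-D3(BJ)/def2-SVP in the gas phase and a barrier is counted from the separated molecules. The calculation gives a barrier of 25.1 kcal/mol in electronic energy above the separated molecules at ωB97M-V/def2-TZVP//B3LYP-D3(BJ)/def2-SVP in the gas phase. The blind forecast of 30.0 kcal/mol for the barrier in electronic energy above the separated molecules at ωB97M-V/def2-TZVP//B3LYP-D3(BJ)/def2-SVP in the gas phase proved 4.9 kcal/mol too high.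

What happens to that number as the kind of energy changes? Zero-point energy is the energy that a molecule's vibrations keep even at absolute zero. With this term included, the saddle point stands at a barrier of 26.7 kcal/mol in electronic energy with zero-point energy above the separated molecules at ωB97M-V/def2-TZVP//B3LYP-D3(BJ)/def2-SVP in the gas phase. Enthalpy comes next, with a barrier of 26.0 kcal/mol in enthalpy above the separated molecules at ωB97M-V/def2-TZVP//B3LYP-D3(BJ)/def2-SVP in the gas phase. Free energy brings a barrier of 40.2 kcal/mol in free energy (harmonic, 1 atm) above the separated molecules at ωB97M-V/def2-TZVP//B3LYP-D3(BJ)/def2-SVP in the gas phase. The other treatment of the low modes brings a barrier of 41.1 kcal/mol in free energy (low modes after Grimme, 1 atm) above the separated molecules at ωB97M-V/def2-TZVP//B3LYP-D3(BJ)/def2-SVP in the gas phase. The change of standard state gives a barrier of 38.3 kcal/mol in free energy (harmonic, 1 M) above the separated molecules at ωB97M-V/def2-TZVP//B3LYP-D3(BJ)/def2-SVP in the gas phase, and with the low modes treated as just described, a barrier of 39.2 kcal/mol in free energy (low modes after Grimme, 1 M) above the separated molecules at ωB97M-V/def2-TZVP//B3LYP-D3(BJ)/def2-SVP in the gas phase.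

What do other levels give on the same geometries? The barrier in electronic energy above the separated molecules in the gas phase, always with the saddle point and the minima on both sides as optimised at B3LYP-D3(BJ)/def2-SVP, comes to 24.2 kcal/mol at B3LYP-D3(BJ)/def2-SVP, 29.9 kcal/mol at B3LYP/6-31G(d), 20.6 kcal/mol at PBE0-D3(BJ)/def2-SVP, 26.4 kcal/mol at ωB97X-D/6-311+G(d,p) and 25.1 kcal/mol at ωB97M-V/def2-TZVP. Each can also be held against the level that made the geometries. Here, set against B3LYP-D3(BJ)/def2-SVP, B3LYP/6-31G(d)//B3LYP-D3(BJ)/def2-SVP raises the barrier, counted from the separated molecules, by 5.7 kcal/mol; both barriers are in electronic energy in the gas phase. In the same comparison, set against B3LYP-D3(BJ)/def2-SVP, PBE0-D3(BJ)/def2-SVP//B3LYP-D3(BJ)/def2-SVP lowers the barrier, counted from the separated molecules, by 3.6 kcal/mol; both barriers are in electronic energy in the gas phase. Lastly, set against B3LYP-D3(BJ)/def2-SVP, ωB97X-D/6-311+G(d,p)//B3LYP-D3(BJ)/def2-SVP raises the barrier, counted from the separated molecules, by 2.2 kcal/mol; both barriers are in electronic energy in the gas phase.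

What does a continuum medium do? Going from the gas phase to a conductor-like polarizable continuum model of acetonitrile at B3LYP-D3(BJ)/def2-SVP, in electronic energy, raises the barrier, counted from the separated molecules, by 1.5 kcal/mol. For the second solvent, going from the gas phase to a conductor-like polarizable continuum model of toluene at B3LYP-D3(BJ)/def2-SVP, in electronic energy, moves the barrier, counted from the separated molecules, by 0.9 kcal/mol: the two values count as about the same. Going from the gas phase to the SMD (solvation model based on density) continuum model of toluene at B3LYP-D3(BJ)/def2-SVP, in electronic energy, moves the barrier, counted from the separated molecules, by 0.7 kcal/mol: the two values count as about the same.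

Where does the step lead? The path shows a 9.5 kcal/mol reaction energy in electronic energy between the minima at the two ends of the path at ωB97M-V/def2-TZVP//B3LYP-D3(BJ)/def2-SVP in the gas phase. A second figure is an 18.2 kcal/mol reaction energy in electronic energy between the minima at the two ends of the path at B3LYP-D3(BJ)/def2-SVP in the gas phase. A third is a 3.4 kcal/mol reaction energy in electronic energy between the separate, relaxed molecules of the two sides at ωB97M-V/def2-TZVP//B3LYP-D3(BJ)/def2-SVP in the gas phase. The blind forecast of -7.0 kcal/mol for the reaction energy in electronic energy between the separate, relaxed molecules of the two sides at ωB97M-V/def2-TZVP//B3LYP-D3(BJ)/def2-SVP in the gas phase proved 10.4 kcal/mol too low.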